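`[H]/[N:5]=[C:2](/[C:8]#[N:9])[O:3][CH:7]=O`

Student: If a paper quotes one barrier for this formyl shift, how much does that number move when the level changes?

Tutor: Begin with the ring of five atoms that the reacting atoms form at the saddle point: C7, O3, C2, C8 and N9. Read it off the labelled reaction, `[H]/[N:5]=[C:2](/[C:8]#[N:9])[O:3][CH:7]=O>>O=[CH:7][N+:9]#[C:8][C+:2]([NH-:5])[O-:3]`. In the reactant `[H]/[N:5]=[C:2](/[C:8]#[N:9])[O:3][CH:7]=O` the carbon C2 carries three things: the imine nitrogen N5, the cyano group made of C8 and N9, and the oxygen O3, which holds the formyl carbon C7. In the product `[NH-:5][C+:2]([O-:3])[C:8]#[N+:9][CH:7]=O` the formyl group stands on N9. Two bonds change as drawn. O3-C7 breaks. C7-N9 forms. The formyl carbon passes from the oxygen to the cyano nitrogen, and the chain O3, C2, C8, N9 between the two ends closes the ring at the saddle point. The product is drawn with formal charges: negative on N5 and O3, positive on C2 and N9.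

The saddle point and the minima on both sides of it were optimised at B3LYP-D3(BJ)/def2-SVP; every other level is a single point on those structures. What is open, then? How high is the barrier at the level of the geometries? What does the dispersion term do to it? Which way, and how many units, does the barrier go at each of the other two levels?

Before any energy, the convention: what follows is electronic energy at B3LYP-D3(BJ)/def2-SVP in the gas phase wherever nothing else is named, with each barrier counted from the minimum at the reactant end of the path.

The shifts come ahead of the barriers. For the dispersion term the calculation gives this result: at B3LYP-D3(BJ)/def2-SVP, in electronic energy, the D3(BJ) dispersion term moves the barrier, counted from the minimum at the reactant end of the path, by 0.5 kcal/mol, which counts as about the same. Next comes the second functional with its own basis set: set against B3LYP-D3(BJ)/def2-SVP, M06-2X/def2-TZVP//B3LYP-D3(BJ)/def2-SVP raises the barrier, counted from the minimum at the reactant end of the path, by 1.5 kcal/mol, both in electronic energy in the gas phase. For the third level, the calculation finds that, set against B3LYP-D3(BJ)/def2-SVP, ωB97M-V/def2-TZVP//B3LYP-D3(BJ)/def2-SVP moves the barrier, counted from the minimum at the reactant end of the path, by 1.0 kcal/mol, which counts as about the same, both in electronic energy in the gas phase.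

Now the barriers themselves, in the same order of levels. According to the calculation, keeping the structures of the saddle point and of the minima on both sides as B3LYP-D3(BJ)/def2-SVP gave them, the barrier in electronic energy above the minimum at the reactant end of the path in the gas phase is 55.9 kcal/mol at B3LYP-D3(BJ)/def2-SVP, 56.4 kcal/mol at B3LYP/def2-SVP, 57.4 kcal/mol at M06-2X/def2-TZVP and 54.9 kcal/mol at ωB97M-V/def2-TZVP.

The other end of the path remains. How do the two minima stand to each other? Between reactant and product the calculation gives a reaction energy in electronic energy between the minima at the two ends of the path at B3LYP-D3(BJ)/def2-SVP in the gas phase that comes to 39.1 kcal/mol. Leaving the dispersion term aside, it gives a reaction energy in electronic energy between the minima at the two ends of the path at B3LYP/def2-SVP//B3LYP-D3(BJ)/def2-SVP in the gas phase that comes to 38.2 kcal/mol. The next level yields a reaction energy in electronic energy between the minima at the two ends of the path at M06-2X/def2-TZVP//B3LYP-D3(BJ)/def2-SVP in the gas phase that comes to 43.4 kcal/mol. The final level yields a reaction energy in electronic energy between the minima at the two ends of the path at ωB97M-V/def2-TZVP//B3LYP-D3(BJ)/def2-SVP in the gas phase that comes to 42.7 kcal/mol.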